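How high is the barrier for `COCc1cccc[n:8]1.C=C[CH2:6][Br:9]>>C=C[CH2:6][n+:8]1ccccc1COC.[Br-:9]`, and what does its transition state look like?

Shown only the structures, the forecaster pictured an attack of the ring nitrogen N8 on C6 from the back, with bromide expelled. Let us read the same drawings slowly, you and I. The left-hand molecule has a six-membered ring with one nitrogen in it. The ring carbon beside that nitrogen carries a methoxymethyl group. The other molecule is a three-carbon chain with a terminal double bond and a bromine at its far end. C6 is the methylene carbon that holds Br9, and the vinyl group is bonded to its other side. On the right of the arrow, N8-C6 is a new bond, N8 carries a formal positive charge, and C6-Br9 is lost, with bromide standing alone. Notice how much stays untouched: the ring keeps its connections, the methoxymethyl group stays in its place, and the double bond of the chain appears on both sides.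

The step drawn here, read from left to right, is a Menshutkin-type alkylation of an azine at nitrogen by an alkyl halide.

Partner A is `COCc1cccc[n:8]1`, which bears N8, and partner B is `C=C[CH2:6][Br:9]`, which bears C6 and Br9.

Now back to the forecaster's reasoning, one thought at a time. The forecaster reasoned that charge would separate along the way and that the surrounding medium would stabilise the transition state. It reasoned that the vinyl group next to C6 would spread the density building there and ease the displacement. The forecaster expected the methoxymethyl group beside N8 to hamper the approach a little and push the barrier slightly up. The forecaster inferred a single figure for the barrier from these effects. For the geometry, the forecaster expected the forming bond to be still long at the transition state and the breaking bond to be stretched past its equilibrium value. It guessed one length for each bond. The forecaster reasoned that a neutral nucleophile and a modest driving force would put the transition state at the centre of the path.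

Before reading on, try to settle on your own figure for each of these. We take the energy, then the lengths, then the flow of charge, then the shape of the transition state.

Here are the ground rules for everything that comes: the level is ωB97M-V/def2-TZVP//B3LYP-D3(BJ)/ma-def2-SVP (with p functions on hydrogen) in a conductor-like polarizable continuum model of acetonitrile and the energies are given in free energy (harmonic, 1 M), unless something else is named; a barrier is counted from the separated molecules; the geometries were optimised in that medium too. The climb comes out as a 24.5 kcal/mol barrier in free energy (harmonic, 1 M) above the separated molecules at ωB97M-V/def2-TZVP//B3LYP-D3(BJ)/ma-def2-SVP (with p functions on hydrogen) in a conductor-like polarizable continuum model of acetonitrile. On the height, the blind forecast of 22.0 kcal/mol for the barrier in free energy (harmonic, 1 M) above the separated molecules at ωB97M-V/def2-TZVP//B3LYP-D3(BJ)/ma-def2-SVP (with p functions on hydrogen) in a conductor-like polarizable continuum model of acetonitrile lies 2.5 kcal/mol under the calculated value. For the step as a whole, the calculation gives a -7.1 kcal/mol reaction energy in free energy (harmonic, 1 M) between the separate, relaxed molecules of the two sides at ωB97M-V/def2-TZVP//B3LYP-D3(BJ)/ma-def2-SVP (with p functions on hydrogen) in a conductor-like polarizable continuum model of acetonitrile.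

Next come the two bonds themselves. At the two ends of the path the optimised structures have C6-Br9 measuring 2.01 Å at the reactant end of the path and N8-C6 measuring 1.49 Å at the product end of the path. Now look at the structure at the top of the climb. The optimised geometry there has N8-C6 measuring 2.31 Å at the transition state. As to this distance, the forecast of 2.10 Å for N8-C6 is 0.21 Å shorter than the calculated value. On the bromine side, the same structure has C6-Br9 measuring 2.56 Å. The forecast of 2.50 Å for C6-Br9 is 0.06 Å shorter than the calculated value and counts as a hit.

Which way does charge travel between the partners? Start with the frontier orbitals. The gap from the HOMO of partner B to the LUMO of partner A at B3LYP-D3(BJ)/ma-def2-SVP (with p functions on hydrogen), 6.3 eV, is larger than the gap from the HOMO of partner A to the LUMO of partner B at B3LYP-D3(BJ)/ma-def2-SVP (with p functions on hydrogen), 5.8 eV. For the numbers that follow, by bond order is meant the Wiberg bond order in the IAO basis, by charge the IAO charge, at B3LYP-D3(BJ)/ma-def2-SVP (with p functions on hydrogen). Partner A has given up 0.22 e of charge at the transition state, and partner B has taken up 0.22 e of charge at the transition state. Atom by atom, the nitrogen shows a charge of -0.34 e on N8 at the reactant end of the path and then a charge of -0.22 e on N8 at the transition state. The bromine shows a charge of -0.16 e on Br9 at the reactant end of the path and then a charge of -0.64 e on Br9 at the transition state.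

That leaves the second half of your question, the look of the transition state. Its two bonds show an N8-C6 bond order of 0.24 and a C6-Br9 bond order of 0.42. N8-C6 has made 26% of its change in bond order, and C6-Br9 has made 54% of its change in bond order. At the transition state, C6-Br9 is further along than N8-C6, with a synchronicity of 0.65 at the transition state. Along the path the bonds change in one stage. On average the two forming and breaking bonds stand at 40% of their change in bond order at the transition state. The blind forecast that the transition state would be central does not hold: the saddle point is early.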